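The reaction as drawn, `c1cc[c:8]2[c:7](c1)[C@H:1](c1ncco1)[CH2:5]2>>c1cc[c:8](=[CH2:5])/[c:7](=[CH:1]/c2ncco2)c1`, carries an oxazole ring on C1 and two hydrogens on the neighbouring C5, while C7 and C8 are the two carbons shared by a benzene ring and a four-membered ring. As drawn, from left to right, this step is an electrocyclic ring opening of a cyclobutene. The reactant is bicyclic: the benzene ring shares the C7-C8 edge with a four-membered carbocycle whose atoms run C1, C5, C8, C7. C1 is the one stereocentre of the molecule. It bears one hydrogen and the oxazole ring, a five-membered ring attached through the carbon that lies between its nitrogen and its oxygen. None of the atoms of the oxazole ring is among the labelled reacting atoms. C5 is a methylene carbon bonded to C1 and C8. C7 and C8 carry no substituent outside the two rings, and the other four benzene carbons each bear a hydrogen. One bond breaks: C1-C5, the bond that joins the substituted carbon to the methylene carbon. C5-C8 rises to a double bond. C7-C1 rises to a double bond. C7-C8 drops to a single bond. The product has no four-membered ring. C5 is now a terminal methylene end, and C1 is a doubly bonded carbon that bears one hydrogen and the intact oxazole ring, with the geometry of its double bond fixed as drawn and no stereocentre left. The six-membered carbocycle is no benzene ring as drawn: its four unlabelled carbons carry two ring double bonds, and C7 and C8 each carry an exocyclic one. Electronic energies in the gas phase, barriers from the reactant at its lowest located minimum; both levels on geometries from B3LYP-D3(BJ)/def2-SVP. Between B3LYP-D3(BJ)/def2-SVP and B3LYP-D3(BJ)/def2-TZVP this step's barrier moves by -2.3 kcal/mol: from 32.7 kcal/mol to 30.4 kcal/mol. The 208 steps of its class computed alike show -2.1 kcal/mol in the median for that change, eight of ten between -2.4 kcal/mol and -1.6 kcal/mol: this step lies inside that span. A next step of this class computed alike: its barrier at B3LYP-D3(BJ)/def2-SVP plus the class's median, give or take 0.5 kcal/mol, is what to expect at B3LYP-D3(BJ)/def2-TZVP: it held in eight of ten or more of these steps. Tried on this step: 30.6 kcal/mol expected, 30.4 kcal/mol found at B3LYP-D3(BJ)/def2-TZVP: off by 0.2 kcal/mol, inside the allowance.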